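The bonds to be made and broken can be read off this reaction: `COc1cccc([C@:7]2(C(F)(F)F)[CH2:1][C:2](=O)[O:6]2)c1>>COc1cccc([C:7](C(F)(F)F)=[CH2:1])c1.O=[C:2]=[O:6]`. C1-C2 and C7-O6 are the two that break, and both lie in the same ring. The reactant is a cyclic ester with a four-membered ring. Going round it, C7 is joined to C1, C1 to the carbonyl carbon C2, C2 to the ring oxygen O6, and O6 back to C7. C7 has no hydrogen and is the one stereocentre of the molecule as drawn: it carries a trifluoromethyl group and a phenyl ring, and that phenyl ring has a methoxy group meta to C7. C1 is a plain methylene carbon with two hydrogens and no other substituent. C2 has the carbonyl oxygen as its only group outside the ring. The products have no such ring, and there are two molecules in place of one. C1-C7 rises to a double bond, and this gives an alkene ending in a methylene group at C1. O6-C2 rises to a double bond, and C2 leaves with two double bonds to oxygen as carbon dioxide. C7 is no longer a stereocentre. This reaction's class has a card (the numbers of one class's reactions, counted together), which rests on 33 reactions of our own computing; each is, as drawn, a loss of carbon dioxide from a beta-lactone ([2+2] cycloreversion to an alkene); without exception they start from a 4,4-disubstituted, 3-substituted, 4-substituted or 3,3,4-trisubstituted beta-lactone. A barrier counts from the minimum at the reactant end of the path; all energies are electronic, at ωB97M-V/def2-TZVP//B3LYP-D3(BJ)/def2-SVP in the gas phase. 41.7 kcal/mol is the card's median barrier, and 34.9 kcal/mol to 47.1 kcal/mol holds eight of ten of its barriers. With each member left out in turn, the median of the others misses its barrier by 3.9 kcal/mol on the mean and comes within two kcal/mol for 21% of them. For this reaction, left out of the count, the card says 41.4 kcal/mol. This reaction's calculated barrier is 45.4 kcal/mol. Among the card's barriers this one lies inside the span that holds eight of ten. The estimate is 4.0 kcal/mol too low; this miss is about as large as the card's mean error, 3.9 kcal/mol. At the saddle point, in eight of ten of the card's reactions C1-C2 measures between 1.68 Å and 1.75 Å; the card's estimate is 1.73 Å, the calculated length 1.72 Å; in eight of ten of the card's reactions C7-O6 measures between 2.19 Å and 2.30 Å; the card's estimate is 2.22 Å, the calculated length 2.25 Å.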